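The forecaster could see the structures and the bonds that change, but no number of the calculation. The reaction as drawn is `[C@@H]1(O)[C@H](O[C@@H](O[C@@H]2[C@H]([N:9]([C@H](CO)[C@H]2O)CCC[CH2:7][Br:4])CO)[C@@H]([C@H]1O)O)CO>>[C@H]1([C@H]([C@@H](O[C@@H]([C@H]1O)CO)O[C@H]1[C@H](O)[C@H]([N+:9]2(CCC[CH2:7]2)[C@@H]1CO)CO)O)O.[Br-:4]`.

The drawing shows a ring closure in which an amine drives out bromide from its own chain.

What can be read off the drawing? N9 is a neutral ring nitrogen carrying a chain of four carbons, and the outermost carbon, C7, bears Br4. N9-C7 forms and C7-Br4 breaks. In the product N9 carries a formal positive charge and bromide stands apart as an anion.

What did the forecaster make of this? The forecaster reasoned that a neutral reactant would give a separated cation and anion in the gas phase. It expected a late transition state for that reason. The tether of four carbons should suit attack at C7 from behind, with the angle bent somewhat.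

What would set the height of the barrier? The forecaster thought the hydroxymethyl groups flanking N9 would raise it slightly. The many hydroxyl groups should work the other way, since they could donate weak contacts to the departing bromide. From these opposing effects the forecaster inferred a figure for the barrier.

What of the two lengths? The forecaster pictured C7-Br4 strongly stretched and N9-C7 fairly short. Weak contacts to bromide would let it depart somewhat earlier. That would keep N9-C7 from becoming very short.

What is the barrier?

Both energies and geometries stem from the neural network potential OrbMol v2.

The zero is the minimum at the start of the path, in gas-phase free energy (298 K and 1 atm, low modes treated after Grimme).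

The computation gives a barrier of 21.5 kcal/mol. The blind guess of 22.0 kcal/mol for the barrier lay 0.5 kcal/mol too high. The path started from one starting conformer.

And the two sides of the step? The reaction as drawn has a 5.8 kcal/mol reaction energy, from start to end of the path, with the products together as an ion pair.

How far have the two bonds changed at the saddle point? The bond orders are Wiberg values, computed with GFN2-xTB. The saddle point carries a bond order of 0.31 for N9-C7 in the transition state and a bond order of 0.54 for C7-Br4. These bond orders put the saddle point earlier than the late transition state that the forecaster expected.

Now the distances, with the new bond taken up here. The optimised product has an N9-C7 distance of 1.53 Å at the path's product end, and the saddle point has N9-C7 of length 2.09 Å in the transition structure. The forecast of 2.08 Å for N9-C7 turned out 0.01 Å too short.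

The remaining question concerns the bond to bromine. The reactant has C7-Br4 at 1.96 Å at the reactant end of the path, and the saddle point has a C7-Br4 length of 2.51 Å at the transition state. The forecast of 2.58 Å for C7-Br4 turned out 0.07 Å too long. The potential approximates ωB97M-V with def2-TZVPD. The uphill reaction energy belongs to the gas phase. A polar solvent stabilises the ammonium and bromide ions, and there such a ring closure runs downhill.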